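`CC(C)(C)[N+:7](=[CH2:6])[O-:2].C[C:1]#[CH:4]`

The bonds at stake are C6-C4, O2-C1, C6-N7, C4-C1 and N7-O2, in `CC(C)(C)[N+:7](=[CH2:6])[O-:2].C[C:1]#[CH:4]>>CC(C)(C)[N:7]1[CH2:6][CH:4]=[C:1](C)[O:2]1`. As drawn, from left to right, this step is a 1,3-dipolar cycloaddition of a nitrone to an alkyne.

One molecule is the nitrone `[CH2:6]=[N+:7]([O-:2])C(C)(C)C`. Its three reacting atoms run from the methylene carbon C6 through N7 to O2. C6 bears two hydrogens and is double-bonded to N7. N7 carries the formal plus charge and a tert-butyl group. O2 carries the formal minus charge and is bonded to N7 alone. The other molecule is propyne, `[CH:4]#[C:1]C`, a terminal alkyne. Its triple bond joins C4, which bears one hydrogen, to C1, which bears a methyl group.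

The two ends of the alkyne differ, and the drawing pairs them with the nitrone in one particular way. C6-C4 forms between the methylene end of the nitrone and the hydrogen-bearing end of the alkyne. O2-C1 forms between the nitrone oxygen and the methyl-bearing end of the alkyne. C6-N7 drops to a single bond, and C4-C1 drops from a triple to a double bond. The tert-butyl and methyl groups stay attached where they were, and none of their own bonds changes. At the saddle point the reacting atoms form a ring of five atoms.

New in the product `CC1=CCN(C(C)(C)C)O1` is an uncharged five-membered ring with one carbon-carbon double bond, in which the nitrogen and oxygen remain bonded to each other and the methyl-bearing carbon is attached to that oxygen.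

Gas phase, electronic energies, barriers from the separated molecules; the geometries come from B3LYP-D3(BJ)/def2-SVP. Between B3LYP-D3(BJ)/def2-SVP and ωB97M-V/def2-TZVP this step's barrier moves by +4.8 kcal/mol: from 8.5 kcal/mol to 13.3 kcal/mol. Its class, 194 steps computed alike, has a median of +4.8 kcal/mol for that change, with eight of ten from +3.5 kcal/mol to +5.6 kcal/mol: this step lies inside that span. What to allow for on a next step of this class computed alike: 1.3 kcal/mol around the barrier at B3LYP-D3(BJ)/def2-SVP with the class's median added, as in eight of ten or more of these steps. For this step too the sum came within the allowance: 13.3 kcal/mol, 0.0 kcal/mol from its barrier at ωB97M-V/def2-TZVP.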